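The bonds to be made and broken come first, and this drawing holds them: `C/[N+:1]([CH2-:8])=[CH:3]/C.C[C:5](C)=[CH:6]OC(F)(F)F>>C[N:1]1[CH2:8][C@H:6](OC(F)(F)F)[C:5](C)(C)[C@H:3]1C`. There C3-C5 and C8-C6 form, C3-N1 drops to a single bond and C5-C6 drops to a single bond. No bond breaks outright, and a ring of five atoms closes through N1, C8, C6, C5 and C3.

A sceptic asks at once whether this is the only way to join the two molecules. It is not, for the alkene can be turned end for end: `C/[N+:1]([CH2-:8])=[CH:3]/C.C[C:5](C)=[CH:6]OC(F)(F)F>>C[N:1]1[CH2:8][C:5](C)(C)[C@H:6](OC(F)(F)F)[C@@H:3]1C`. Now C3-C6 and C8-C5 form, C3-N1 drops to a single bond and C6-C5 drops to a single bond. The trifluoromethoxy group then stands on the ring carbon next to C3, where the earlier drawing has it next to C8.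

Each way of joining goes by two names. The earlier one is path 1, endo, leading to `C[C@H]1N(C)C[C@H](OC(F)(F)F)C1(C)C`, and path 2, exo, leading to `C[C@H]1N(C)C[C@@H](OC(F)(F)F)C1(C)C`. The turned one is path 4, exo, leading to `C[C@H]1[C@@H](OC(F)(F)F)C(C)(C)CN1C`, and path 3, endo, leading to `C[C@@H]1[C@@H](OC(F)(F)F)C(C)(C)CN1C`.

That leaves four paths and the same things to ask of each. How long are the forming bonds at the transition state? How far have they come? What barrier does the path have? And do the four barriers separate at all?

One definition has to stand before any answer: by bond order is meant the Wiberg bond order in the IAO basis, at B3LYP-D3(BJ)/def2-SVP. Path 1 can go first. Its optimised saddle point has lengths of 2.51 Å for C3-C5 and 2.35 Å for C8-C6 at the transition state of path 1. As for progress, the two forming bonds have made 28% of their change in bond order on average. What does this structure mean in energy? The convention needs stating here: energies are given in electronic energy at ωB97M-V/def2-TZVP//B3LYP-D3(BJ)/def2-SVP in the gas phase and a barrier is counted from the separated molecules, unless something else is named. The calculation comes to a barrier of 5.7 kcal/mol in electronic energy above the separated molecules at ωB97M-V/def2-TZVP//B3LYP-D3(BJ)/def2-SVP in the gas phase on path 1.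

Does its exo partner look any different? The saddle point of path 2 has lengths of 2.44 Å for C3-C5 and 2.43 Å for C8-C6 at the transition state of path 2, and the two forming bonds have made 27% of their change in bond order on average. That structure comes with a barrier of 4.8 kcal/mol in electronic energy above the separated molecules at ωB97M-V/def2-TZVP//B3LYP-D3(BJ)/def2-SVP in the gas phase on path 2.

Now the turned alkene, and the same three questions. Path 4 has lengths of 2.51 Å for C3-C6 and 2.39 Å for C8-C5 at the transition state of path 4, and the two forming bonds have made 27% of their change in bond order on average. Its energy comes out as a barrier of 5.3 kcal/mol in electronic energy above the separated molecules at ωB97M-V/def2-TZVP//B3LYP-D3(BJ)/def2-SVP in the gas phase on path 4. The optimised structure on path 3 has lengths of 2.39 Å for C3-C6 and 2.47 Å for C8-C5 at the transition state of path 3, and the two forming bonds have made 27% of their change in bond order on average. Here the calculation arrives at a barrier of 3.9 kcal/mol in electronic energy above the separated molecules at ωB97M-V/def2-TZVP//B3LYP-D3(BJ)/def2-SVP in the gas phase on path 3.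

With all four barriers in hand, can a single path be named? Path 3 and path 2 lie too close to name a winner. Put as a gap, the barrier in electronic energy above the separated molecules at ωB97M-V/def2-TZVP//B3LYP-D3(BJ)/def2-SVP in the gas phase of path 3 and that of path 2 lie 0.9 kcal/mol apart, which counts as about the same. What of the remaining two, each set against path 3? Going from path 4 to path 3 lowers the barrier in electronic energy above the separated molecules at ωB97M-V/def2-TZVP//B3LYP-D3(BJ)/def2-SVP in the gas phase by 1.4 kcal/mol, from 5.3 kcal/mol to 3.9 kcal/mol. On the other one, going from path 3 to path 1 raises the barrier in electronic energy above the separated molecules at ωB97M-V/def2-TZVP//B3LYP-D3(BJ)/def2-SVP in the gas phase by 1.8 kcal/mol, from 3.9 kcal/mol to 5.7 kcal/mol. A pair still to be set side by side is path 4 and path 2: the barrier in electronic energy above the separated molecules at ωB97M-V/def2-TZVP//B3LYP-D3(BJ)/def2-SVP in the gas phase on path 4, 5.3 kcal/mol, and that on path 2, 4.8 kcal/mol, are about the same. Over the four paths the calculation spans a range of 1.8 kcal/mol between the lowest and the highest value of the barrier in electronic energy above the separated molecules at ωB97M-V/def2-TZVP//B3LYP-D3(BJ)/def2-SVP in the gas phase in the series.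

What sets the transition states apart in shape? Take the two new bonds on each path in turn. C8-C6 at the transition state of path 1, 2.35 Å, is shorter than C3-C5, 2.51 Å. C3-C5 at the transition state of path 2, 2.44 Å, and C8-C6, 2.43 Å, are about the same. C3-C6 at the transition state of path 4, 2.51 Å, is longer than C8-C5, 2.39 Å. C3-C6 at the transition state of path 3, 2.39 Å, is shorter than C8-C5, 2.47 Å.

A length alone leaves the sceptic unsatisfied, for the real question is how far each bond has travelled. On the first pair of paths, at the transition state of path 1, C8-C6 and C3-C5 are about equally far along, with a synchronicity of 0.94 at the transition state of path 1. Its exo partner comes next: at the transition state of path 2, C3-C5 and C8-C6 are about equally far along, with a synchronicity of 1.00 at the transition state of path 2. The turned alkene gets the same question: at the transition state of path 4, C8-C5 and C3-C6 are about equally far along, with a synchronicity of 0.95 at the transition state of path 4. Then C3-C6 and C8-C5 are about equally far along at the transition state of path 3, with a synchronicity of 1.00 at the transition state of path 3.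

Where do these saddle points stand on the way to the ring? The transition state is early in all four paths. And the products at the far side of each path? The calculation sets them out in rising order of the reaction energy in electronic energy between the separate, relaxed molecules of the two sides at ωB97M-V/def2-TZVP//B3LYP-D3(BJ)/def2-SVP in the gas phase: path 3, -71.6 kcal/mol, and path 1, -71.1 kcal/mol, and path 4, -71.0 kcal/mol, and path 2, -70.7 kcal/mol, about the same.

What of path 2 and path 3 at the level used for the geometry? The calculation brings a barrier of 1.1 kcal/mol in electronic energy above the separated molecules at B3LYP-D3(BJ)/def2-SVP in the gas phase on path 2, beside a barrier of 0.2 kcal/mol in electronic energy above the separated molecules at B3LYP-D3(BJ)/def2-SVP in the gas phase on path 3.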